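We begin with what the forecaster has in front of it: the structures on the board and the bonds that change, and no number of the calculation. We draw the step as `FC(F)[CH2:3][OH:7].CC(=O)OCC/[CH:6]=[N:9]/C>>FC(F)[CH:3]=[O:7].CC(=O)OCC[CH2:6][NH:9]C`. The step drawn here, read from left to right, is an uncatalysed transfer of two hydrogens from an alcohol to an imine. Partner A is `[OH:7][CH2:3]C(F)F`, which bears H3, C3, O7 and H7, and partner B is `C/[N:9]=[CH:6]/CCOC(C)=O`, which bears C6 and N9. Reading the drawing, H3 leaves C3 for C6, and H7 leaves O7 for N9. C3-O7 rises to a double bond, and C6-N9 drops to a single bond. C3 carries the difluoromethyl group.

From here we follow the forecaster's reasoning. The forecaster reasoned that the difluoromethyl group would pull electron density out of the carbon-hydrogen bond that breaks. That group should make H3 a poorer hydride donor. The forecaster reasoned that this weaker donor would push the barrier upward. It reasoned that the same fluorines would destabilise the carbonyl product, and that the step would run uphill. The forecaster inferred that an uphill step should have a transition state resembling the products. H3 should already stand closer to C6 than to C3. The breaking bond should be stretched past its normal length, and the forming bond should be only slightly longer than a finished bond. The forecaster concluded that the transition state would be late.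

Now we turn to the calculation. The level is ωB97M-V/def2-TZVP//B3LYP-D3(BJ)/def2-SVP in the gas phase, the energies are given in enthalpy and a barrier is counted from the separated molecules, unless something else is named. For the two sides of the equation, the calculation has a 3.5 kcal/mol reaction energy at ωB97M-V/def2-TZVP//B3LYP-D3(BJ)/def2-SVP in the gas phase, in enthalpy, between the separate, relaxed molecules of the two sides. A first barrier on the board is a 16.7 kcal/mol barrier at B3LYP-D3(BJ)/def2-SVP in the gas phase, in electronic energy, above the separated molecules. The barrier that concerns us is a 26.5 kcal/mol barrier at ωB97M-V/def2-TZVP//B3LYP-D3(BJ)/def2-SVP in the gas phase, in enthalpy, above the separated molecules. The blind forecast of 38.0 kcal/mol for the barrier in enthalpy above the separated molecules at ωB97M-V/def2-TZVP//B3LYP-D3(BJ)/def2-SVP in the gas phase turned out 11.5 kcal/mol too high.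

What do the two partners spend on the way up? The electronic distortion energy of partner A at B3LYP-D3(BJ)/def2-SVP in the gas phase, 81.6 kcal/mol, is larger than that of partner B, 11.3 kcal/mol. Beside these the calculation places an electronic interaction energy of -76.1 kcal/mol between the two distorted partners at the transition state at B3LYP-D3(BJ)/def2-SVP in the gas phase.

The geometry comes next: the transition state has a single imaginary frequency of 681i cm-1, and the path runs in one stage. For the carbon-hydrogen bond that breaks, the optimised structure has H3-C3 at 1.11 Å at the reactant end of the path and H3-C3 at 1.26 Å at the transition state. The forecast of 1.40 Å for H3-C3 turned out 0.14 Å too long. On the receiving carbon we write down H3-C6 at 1.12 Å at the product end of the path and H3-C6 at 1.54 Å at the transition state. The forecast of 1.33 Å for H3-C6 turned out 0.21 Å too short. Then we follow H7, with O7-H7 at 0.99 Å at the reactant end of the path and O7-H7 at 1.51 Å at the transition state. At nitrogen we have H7-N9 at 1.09 Å and H7-N9 at 1.02 Å at the product end of the path.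

By bond order is meant the Wiberg bond order in the IAO basis, by charge the IAO charge, at B3LYP-D3(BJ)/def2-SVP. With that settled, how far has each bond come? Charge moves between the partners: partner B has given up 0.12 e of charge at the transition state, and partner A has taken up 0.12 e of charge at the transition state. On the carbon side, H3-C3 stands at 37% of its change in bond order at the transition state, and H3-C6 stands at 34% of its change in bond order. On the oxygen and nitrogen side, O7-H7 stands at 75% of its change in bond order, and H7-N9 stands at 73% of its change in bond order. On average the four forming and breaking bonds stand at 55% of their change in bond order. The blind forecast that the transition state would be late does not hold: the transition state is central.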